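The reactant side as drawn is a hydrazone whose imine carbon carries a methyl group and a vinyl carbon; that vinyl carbon holds a terminal methylene and a cyano group. The whole change reads `C=[C:7]([C:4]#N)/[C:6](C)=[N:3]/N>>C=[C:7]=[C:6](C)[N:3](N)[C:4]#N`. The cyano group migrates from carbon to the imine nitrogen: N3-C4 forms and C7-C4 breaks, leaving an allene and an amino cyanamide.

The Wiberg bond orders (IAO basis, at B3LYP-D3(BJ)/def2-SVP) of the bonds that change, each at the reactant end of the path, at the transition state and at the product end: N3-C4 0.01, 0.90, 1.17; C7-C4 1.07, 0.47, 0.01; C6-C7 1.06, 1.39, 1.81; C6-N3 1.69, 1.28, 0.99.

The cyano carbon C4 sits between the vinyl carbon that it leaves and the imine nitrogen that it joins, and the reacting atoms form a ring of four atoms at the transition state. In the calculation, at the transition state N3-C4, which forms, has gone through 77% of its change in bond order, the most among the bonds that form or break, and C7-C4, which breaks, through 56%, the least. The synchronicity at the transition state is 0.85: it is counted only over the bonds that form or break (N3-C4 and C7-C4), not over those that only change their order, and 1 would mean that all of them have gone through the same share of their change in bond order. C7-C4 makes up 88% of the stretching of the two forming and breaking bonds in the transition state's imaginary mode (540i cm-1): the largest share.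

Again reactant end, transition state, product end of the path: the labelled atoms' IAO charges, at B3LYP-D3(BJ)/def2-SVP, in e: C4 0.14, 0.12, 0.18; C7 -0.02, -0.12, -0.05; C6 0.09, 0.17, 0.07; N3 -0.15, -0.01, -0.08.

N3 is the imine nitrogen of the hydrazone, bonded to the amino group on one side and to the methyl-bearing carbon C6 on the other. The computed charges show that among the labelled atoms N3 has become more positive by 0.14 e on the way to the transition state, more than any other. Reactant end of the path, transition state, product end: in that order, the sum of the Wiberg orders of the changing bonds that end at one atom: N3 (N3-C4 and C6-N3): 1.70, 2.18, 2.16, the transition state's neither the lowest nor the highest of the three by as much as 0.10.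

For a chemist who wants to move a cyano group from the vinyl carbon to the hydrazone nitrogen in this way, the calculation gives a barrier in electronic energy above the minimum at the reactant end of the path at ωB97M-V/def2-TZVP//B3LYP-D3(BJ)/def2-SVP in the gas phase that comes to 74.0 kcal/mol.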